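The step `Br[C:2]#[N+:5][O-:7].c1coc([CH:3]=[S:9])n1>>Br[C:2]1=[N:5][O:7][C@@H:3](c2ncco2)[S:9]1` has two bonds to make, C2-S9 and O7-C3. In the same step S9-C3 drops to a single bond and C2-N5 drops to a double bond, while O7-N5 is drawn single on both sides. A ring of five atoms closes through C2, N5, O7, C3 and S9. Here C3 bears the oxazol-2-yl group, brought in by `S=Cc1ncco1`. In the other member of the pair the same position bears hydrogen, and `C=S` meets the same `[O-][N+]#CBr`: `Br[C:2]#[N+:5][O-:7].[CH2:3]=[S:9]>>Br[C:2]1=[N:5][O:7][CH2:3][S:9]1`. The varied group thus sits directly on an atom that gains a bond. S9, the atom that takes up the other new bond, is bonded to C3. What does replacing hydrogen by the oxazol-2-yl group do to the barrier? What happens at O7-C3 and at C2-S9 in the transition state, and where does the step end?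

What follows is electronic energy at ωB97M-V/def2-TZVP on geometries from B3LYP-D3(BJ)/def2-SVP in the gas phase wherever nothing else is named, with each barrier counted from the separated molecules. In the calculation, going from the hydrogen member to the oxazol-2-yl member raises the barrier in electronic energy above the separated molecules at ωB97M-V/def2-TZVP//B3LYP-D3(BJ)/def2-SVP in the gas phase by 1.6 kcal/mol, from 0.9 kcal/mol to 2.5 kcal/mol.

Next come the two transition states. By bond order is meant the Wiberg bond order in the IAO basis, at B3LYP-D3(BJ)/def2-SVP. For their place on the path, the transition state is early in both members. The bond on the carbon that carries the group is O7-C3. How far has it come in each member, and how far has the pair of new bonds come as a whole? The two members are about the same in the mean share of their change in bond order that the two forming bonds have made and the share of its change in bond order that O7-C3 has made, all at the transition state. Within the hydrogen member the two new bonds can be set against each other: at the transition state of the hydrogen member, C2-S9 and O7-C3 are about equally far along. The remaining bond to examine is C2-S9, at the neighbour of C3. What share of its change has it made? The share of its change in bond order that C2-S9 has made at the transition state of the hydrogen member, 19%, is smaller than that at the transition state of the oxazol-2-yl member, 25%. How evenly do the two new bonds change across the pair? The synchronicity at the transition state of the oxazol-2-yl member, 0.75, is smaller than that at the transition state of the hydrogen member, 0.97.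

Both steps end in the ring of five atoms, `BrC1=NO[C@@H](c2ncco2)S1` with the group and `BrC1=NOCS1` with hydrogen. Computed from end to end, the reaction energy in electronic energy between the separate, relaxed molecules of the two sides at ωB97M-V/def2-TZVP//B3LYP-D3(BJ)/def2-SVP in the gas phase for the oxazol-2-yl member, -50.7 kcal/mol, is higher than that for the hydrogen member, -56.3 kcal/mol. A final look goes to the barriers at the level of the geometry optimisation. There, the barrier in electronic energy above the separated molecules at B3LYP-D3(BJ)/def2-SVP in the gas phase for the hydrogen member, -2.6 kcal/mol, and that for the oxazol-2-yl member, -1.7 kcal/mol, are about the same.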